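Start with the drawing: `CC(=O)N1[CH2:5][CH:1]=[C:6](c2ccccc2F)[CH2:4]1>>CC(=O)n1[cH:5][cH:1][c:6](-c2ccccc2F)[cH:4]1.[H][H]`. An acetyl group sits on the ring nitrogen, and that nitrogen has C5 and C4 as its two ring neighbours. C5 bears H5 and C4 bears H4, the two hydrogens that leave. C5 is joined to C1, C4 is joined to C6, and C1 and C6 share the ring's double bond. A fluorophenyl group sits on C6, which places it next to C4.

The step drawn here, read from left to right, is a loss of dihydrogen from a five-membered ring (a 1,4-elimination across the ring).

H5-C5 breaks, C4-H4 breaks and H5-H4 forms. In the drawn product, C5-C1 and C6-C4 gain double-bond character, and C1-C6 drops to a single bond.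

The forecaster reasoned that both bonds from carbon to hydrogen would be largely broken before the new bond between the hydrogens and the ring's gain paid anything back. One would expect the aryl group to lower the climb slightly by stabilizing the developing ring. The forecaster thought the acetyl group would partly offset that by pulling electron density from the ring. The forecaster argued that the whole step would trade two bonds from carbon to hydrogen for one bond between hydrogens plus the ring's stabilization. It judged that trade to be close to even and expected a slight lean uphill.

What follows is electronic energy at ωB97M-V/def2-TZVP on geometries from B3LYP-D3(BJ)/def2-SVP in the gas phase, with each barrier counted from the reactant at its lowest located minimum, wherever nothing else is named.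

The saddle point stands at a barrier of 60.7 kcal/mol at ωB97M-V/def2-TZVP//B3LYP-D3(BJ)/def2-SVP in the gas phase, in electronic energy, above the reactant at its lowest located minimum. On the height of that climb, the blind forecast of 44.0 kcal/mol for the barrier in electronic energy above the reactant at its lowest located minimum at ωB97M-V/def2-TZVP//B3LYP-D3(BJ)/def2-SVP in the gas phase came out 16.7 kcal/mol too low.

Other methods put their own figure on this saddle point, and the barrier in electronic energy above the reactant at its lowest located minimum in the gas phase, always with the saddle point and the minima on both sides as optimised at B3LYP-D3(BJ)/def2-SVP, comes to 58.0 kcal/mol at B3LYP-D3(BJ)/def2-SVP, 59.0 kcal/mol at B3LYP-D3(BJ)/def2-TZVP, 62.3 kcal/mol at M06-2X/6-311+G(d,p), 62.1 kcal/mol at ωB97X-D/def2-SVP and 60.7 kcal/mol at ωB97M-V/def2-TZVP. Each method can now be set against the one that optimised the geometries. Set against B3LYP-D3(BJ)/def2-SVP, B3LYP-D3(BJ)/def2-TZVP//B3LYP-D3(BJ)/def2-SVP moves the barrier, counted from the reactant at its lowest located minimum, by 1.0 kcal/mol: the two values count as about the same; both barriers are in electronic energy in the gas phase. Next, set against B3LYP-D3(BJ)/def2-SVP, M06-2X/6-311+G(d,p)//B3LYP-D3(BJ)/def2-SVP raises the barrier, counted from the reactant at its lowest located minimum, by 4.3 kcal/mol; both barriers are in electronic energy in the gas phase. Then, set against B3LYP-D3(BJ)/def2-SVP, ωB97X-D/def2-SVP//B3LYP-D3(BJ)/def2-SVP raises the barrier, counted from the reactant at its lowest located minimum, by 4.1 kcal/mol; both barriers are in electronic energy in the gas phase.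

That leaves where the step ends. The path closes with a reaction energy of 14.6 kcal/mol at ωB97M-V/def2-TZVP//B3LYP-D3(BJ)/def2-SVP in the gas phase, in electronic energy, between the minima at the two ends of the path. The geometry method reports a reaction energy of 13.4 kcal/mol at B3LYP-D3(BJ)/def2-SVP in the gas phase, in electronic energy, between the minima at the two ends of the path. The two products, once apart, show a reaction energy of 17.2 kcal/mol at ωB97M-V/def2-TZVP//B3LYP-D3(BJ)/def2-SVP in the gas phase, in electronic energy, between the separate, relaxed molecules of the two sides. The blind forecast of 2.0 kcal/mol for the reaction energy in electronic energy between the separate, relaxed molecules of the two sides at ωB97M-V/def2-TZVP//B3LYP-D3(BJ)/def2-SVP in the gas phase came out 15.2 kcal/mol too low.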